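`N(C[CH:7]=[CH2:1])(c1[c:9]c(ccn1)C#N)C(c1ccccc1C)=O`

The bond to be made is C1-C9 and the bond whose order goes down is C1-C7, in the reaction `N(C[CH:7]=[CH2:1])(c1[c:9]c(ccn1)C#N)C(c1ccccc1C)=O>>[CH:7]1[CH2:1][c:9]2c(N(C1)C(=O)c1ccccc1C)nccc2C#N`. No bond breaks as drawn. In kind, the step is a closure of a six-membered ring by an aryl radical on an allyl group.

C9 is the radical carbon of the pyridine ring. One ring neighbour of C9 carries the cyano group, and the other carries the amide nitrogen. That nitrogen also bears the methylbenzoyl group and the allyl chain, whose terminal carbon is C1 and whose inner carbon is C7. In the drawn reactant C1 and C7 share a double bond. In the drawn product C1-C7 becomes a single bond, and the radical centre stands on C7. The new ring takes in the allyl methylene carbon, the amide nitrogen and the pyridine carbon bearing that nitrogen.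

How close do C1 and C9 stand at the transition state, and what has become of the double bond between C1 and C7 there? The optimised saddle point shows C1-C9 at 2.37 Å at the transition state and a C1-C7 distance of 1.34 Å at the transition state. On either side of it stand a C1-C7 distance of 1.32 Å at the start of the path and a C1-C7 distance of 1.49 Å at the end of the path. The new bond itself shows C1-C9 of length 1.50 Å at the path's product end.

What does this geometry cost, and where does the step finish? For the energies, barriers start from the minimum at the start of the path, in gas-phase electronic energy. OrbMol v2 (a neural network potential) supplied the energies and structures. This step has a barrier of 2.5 kcal/mol. The calculation closes it with a reaction energy of -43.2 kcal/mol, between the minima at either end. The path was followed from a single starting conformer. The potential was built to copy ωB97M-V with def2-TZVPD.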